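The groups on and next to the reacting atoms can be read off `C[N+:4]([CH-:6][C:5](C(F)F)=[CH2:7])=[CH2:2]>>C[N:4]1[CH:6]=[C:5](C(F)F)[CH2:7][CH2:2]1`. In the reactant, N4 carries a methyl group and a positive formal charge; a double bond joins it to the methylene carbon C2, and a single bond joins it to C6. C6 bears one hydrogen and the negative formal charge. Its neighbour C5 carries a difluoromethyl group and is doubly bonded to the methylene carbon C7. The open chain C2, N4, C6, C5, C7 has a methylene carbon at each end, and these two ends join as the new bond C2-C7 forms. In the same step, N4-C2 drops to a single bond, C5-C7 drops to a single bond, and C6-C5 rises to a double bond. The product has no formal charges and contains a new five-membered ring with one nitrogen atom. C2 and C7 are now ring methylene carbons, linked to each other.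

For this reaction's class there is a card (the numbers of one class's reactions, counted together), made from 49 reactions that we computed ourselves; as drawn, each is a 1,5-electrocyclisation of a C-vinyl azomethine ylide; these reactions all start from an N-methyl azomethine ylide with a CH2 end and a 1-substituted vinyl group on its other carbon, or an azomethine ylide with a CH2 end and a prop-1-en-2-yl group on its other carbon and a carbon group on nitrogen. All energies here are electronic, at ωB97M-V/def2-TZVP//B3LYP-D3(BJ)/def2-SVP in the gas phase, and a barrier is measured from the minimum at the reactant end of the path. From 7.5 kcal/mol to 10.5 kcal/mol run the middle eight tenths of the card's barriers; the median of all is 8.8 kcal/mol. Tried on its own members, each left out in turn, the median of the others misses the calculated barrier by 1.0 kcal/mol on the mean; 88% of these estimates lie within two kcal/mol. This reaction's own estimate, made without it, is 8.8 kcal/mol. 9.6 kcal/mol is the barrier from this reaction's own calculation. This barrier lies inside the span in which eight of ten of the card's barriers lie. Estimate and calculation lie 0.8 kcal/mol apart, the estimate too low; on the mean the card errs by 1.0 kcal/mol, so this miss is about as large. At the saddle point, for C2-C7 eight of ten of the card's reactions have 2.43 Å to 2.54 Å, the card estimates 2.50 Å, and the calculation gives 2.48 Å.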